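Start with the groups on and next to the reacting atoms, as drawn in `[Cl:2][C:9][Cl:5].Cc1ccc(C(C)(C)[C:6]#[CH:7])cc1>>Cc1ccc(C(C)(C)[C:6]2=[CH:7][C@:9]2([Cl:2])[Cl:5])cc1`. The step drawn here, read from left to right, is an addition of a singlet carbene to an alkyne (a cyclopropene forms). On the left stand two separate molecules. The carbene `[Cl:2][C:9][Cl:5]` is a single carbon, C9, with two chlorine atoms on it, Cl2 and Cl5, and no other neighbour. The alkyne `[CH:7]#[C:6]C(C)(C)c1ccc(C)cc1` has its triple bond at the end of the chain, between C6 and C7. C7 is the end carbon and carries one hydrogen. C6 carries no hydrogen, and its other neighbour is a carbon that bears two methyl groups and a benzene ring. That benzene ring has a further methyl group para to the point of attachment. On the right stands one molecule, the cyclopropene `Cc1ccc(C(C)(C)[C:6]2=[CH:7][C:9]2([Cl:2])[Cl:5])cc1`. Two new bonds appear in it, C9-C7 and C9-C6, and both end at the carbene carbon. The product contains a three-membered ring, made up of C6, C7 and C9. C6 and C7 are joined by a double bond in the product, where the alkyne has a triple bond. No pair of atoms comes apart anywhere in the drawing. C9 has four neighbours in the product: Cl2, Cl5, C6 and C7. No atom carries a formal charge on either side.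

Each reaction energy is taken between the separate, relaxed molecules of the two sides; the energies are electronic, in the gas phase; both levels are run on one set of geometries, from B3LYP-D3(BJ)/def2-SVP. At B3LYP/def2-SVP this step's reaction energy is -67.3 kcal/mol; at B3LYP-D3(BJ)/def2-SVP it is -74.8 kcal/mol, a shift of -7.5 kcal/mol. Over 239 counted steps of this class, the same change of level shifts the reaction energy by -4.7 kcal/mol in the median, by -7.8 kcal/mol to -3.3 kcal/mol in eight of ten; this step, one of those counted, lies inside that span. For a further step in this class, its reaction energy at B3LYP/def2-SVP less 4.7 kcal/mol stands for the one at B3LYP-D3(BJ)/def2-SVP, allowing 3.1 kcal/mol, as far as that span reaches from the median; such a margin covers the move from one level to the other and says nothing of the error left at the second. For this step the rule yields -67.3 kcal/mol less 4.7 kcal/mol, that is -72.0 kcal/mol; the value computed at B3LYP-D3(BJ)/def2-SVP is -74.8 kcal/mol; the difference, 2.8 kcal/mol, is inside the margin. This step's reaction energy is better taken from ωB97M-V/def2-TZVP, which on the same geometries gives -68.7 kcal/mol.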